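`C=CC[N:5]=[N+:7]=[N-:2].Fc1ccccc1[C:3]#[CH:9]`

What changes in this azide and alkyne ring closure when the 2-fluorophenyl group on C3 gives way to an oxazol-2-yl group?

Let us begin with the drawing, `C=CC[N:5]=[N+:7]=[N-:2].Fc1ccccc1[C:3]#[CH:9]>>C=CC[n:5]1[n:7][n:2][c:3](-c2ccccc2F)[cH:9]1`. Here the azide nitrogen N5 carries the allyl group, and C9 is the alkyne end that carries only a hydrogen. C3, the other alkyne carbon, carries the 2-fluorophenyl group, with its fluorine on the ring carbon next to the point of attachment. Two bonds form, N5-C9 and N2-C3, and they close a five-membered ring. The second member uses the same azide with `[CH:9]#[C:3]c1ncco1`, where the alkyne is attached to the ring carbon that lies between the oxygen and the nitrogen of the oxazole. The one change sits directly on C3, an atom of the new bond N2-C3.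

What would one expect from these structures alone? The forecaster reasoned that the azide's filled orbital would interact mainly with the alkyne's empty orbital. It reasoned that a group pulling density out of the triple bond should lower the barrier. The oxazol-2-yl ring was thought to withdraw density from the alkyne and to conjugate freely. The 2-fluorophenyl ring was thought to be mildly electron-poor, and its ortho fluorine might twist it slightly out of conjugation. The forecaster concluded that the oxazol-2-yl member would have the lower barrier, and it also guessed the size of the gap.

Barriers are counted from the separated molecules; unless something else is named they are given in electronic energy, in the gas phase, at ωB97M-V/def2-TZVP//B3LYP-D3(BJ)/def2-SVP. Concerning the direction, the blind forecast that the oxazol-2-yl member would have the lower barrier holds: the barrier in electronic energy above the separated molecules at ωB97M-V/def2-TZVP//B3LYP-D3(BJ)/def2-SVP in the gas phase for the 2-fluorophenyl member, 19.6 kcal/mol, is higher than that for the oxazol-2-yl member, 18.5 kcal/mol. The blind forecast of 1.5 kcal/mol for the gap by which the oxazol-2-yl member would lie below the other, both barriers taken in electronic energy above the separated molecules at ωB97M-V/def2-TZVP//B3LYP-D3(BJ)/def2-SVP in the gas phase, came out 0.4 kcal/mol too large, which counts as a hit. Put as one difference, the barrier in electronic energy above the separated molecules at ωB97M-V/def2-TZVP//B3LYP-D3(BJ)/def2-SVP in the gas phase of the 2-fluorophenyl member lies 1.1 kcal/mol above that of the oxazol-2-yl member.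

How do the two transition states look? By bond order is meant the Wiberg bond order in the IAO basis, at B3LYP-D3(BJ)/def2-SVP. The group stands on C3. The next bond to ask about is N2-C3. The calculation places the two members side by side here: the two members are about the same in the N2-C3 distance, the share of its change in bond order that N5-C9 has made and the share of its change in bond order that N2-C3 has made, all at the transition state. For both new bonds, the 2-fluorophenyl member shows lengths of 2.08 Å for N5-C9 and 2.31 Å for N2-C3 at the transition state of the 2-fluorophenyl member. The oxazol-2-yl member has lengths of 2.11 Å for N5-C9 and 2.30 Å for N2-C3 at the transition state of the oxazol-2-yl member. At the transition state of the oxazol-2-yl member, N5-C9 and N2-C3 are about equally far along. Along the path, the transition state is early in both members.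

The step ends at the two triazoles, and the reaction energy in electronic energy between the separate, relaxed molecules of the two sides at ωB97M-V/def2-TZVP//B3LYP-D3(BJ)/def2-SVP in the gas phase for the 2-fluorophenyl member, -77.7 kcal/mol, is higher than that for the oxazol-2-yl member, -78.9 kcal/mol. One further pair of barriers remains: the barrier in electronic energy above the separated molecules at B3LYP-D3(BJ)/def2-SVP in the gas phase for the oxazol-2-yl member, 13.0 kcal/mol, and that for the 2-fluorophenyl member, 13.3 kcal/mol, are about the same.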